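`c1ccc(O[C:8](=[CH2:6])[CH2:1][S:3][C:5]#[N:7])cc1>>c1ccc(O[C:8]([CH2:6][N:7]=[C:5]=[S:3])=[CH2:1])cc1`

`COC(=O)C[C:8](=[CH2:6])[CH2:1][S:3][C:5]#[N:7]>>COC(=O)C[C:8]([CH2:6][N:7]=[C:5]=[S:3])=[CH2:1]`

As drawn, from left to right, either reaction is a [3,3]-sigmatropic rearrangement of an allylic cyanate or thiocyanate to an isocyanate or isothiocyanate.

The phenoxy member and the (methoxycarbonyl)methyl member share one reacting chain of six atoms: the terminal methylene carbon C6 is double-bonded to C8, C8 is joined to the methylene carbon C1, C1 to the sulfur S3, S3 to the cyano carbon C5, and C5 is triple-bonded to the nitrogen N7. Each reactant is an allylic thiocyanate. In both reactions N7-C6 forms and S3-C1 breaks. Along the chain, C5-S3 rises to a double bond, N7-C5 drops to a double bond, C1-C8 rises to a double bond and C8-C6 drops to a single bond. The changed group stands on C8, the middle carbon of the allyl unit. C8 takes up no new partner and parts from none, and it is next to C1 and C6, the carbons at which the breaking bond and the forming bond lie. In the phenoxy member, C8 carries an oxygen that bears a benzene ring. In the (methoxycarbonyl)methyl member, C8 carries a methylene carbon that bears a methyl ester. Each product is an allylic isothiocyanate, with N7 attached to C6 and S3 terminal.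

A gap is called only where it is larger than 1.0 kcal/mol; either member's barrier starts from the reactant at its lowest located minimum; the geometries come from B3LYP-D3(BJ)/def2-SVP for both levels; the barriers are given in electronic energy, in the gas phase. At B3LYP-D3(BJ)/def2-SVP, the phenoxy member has a barrier of 21.4 kcal/mol and the (methoxycarbonyl)methyl member one of 19.9 kcal/mol, a gap of 1.5 kcal/mol with the (methoxycarbonyl)methyl member as the lower. At ωB97M-V/def2-TZVP the calculation gives 30.4 kcal/mol for the phenoxy member and 28.7 kcal/mol for the (methoxycarbonyl)methyl member: the (methoxycarbonyl)methyl member has the lower barrier, by 1.7 kcal/mol. The phenoxy member's barrier moves by +9.0 kcal/mol from B3LYP-D3(BJ)/def2-SVP to ωB97M-V/def2-TZVP, the (methoxycarbonyl)methyl member's by +8.8 kcal/mol; taken as the (methoxycarbonyl)methyl member's barrier less the phenoxy member's, the gap is -1.5 kcal/mol at B3LYP-D3(BJ)/def2-SVP and -1.7 kcal/mol at ωB97M-V/def2-TZVP, a move of 0.2 kcal/mol. For the 206 pairs counted in this class, which 148 reactions make up, the sizes of the moves have these medians: 5.0 kcal/mol for a barrier, 0.7 kcal/mol for a gap; for eight of ten gaps the move is 1.5 kcal/mol or less; where the gap is called at B3LYP-D3(BJ)/def2-SVP, in 141 pairs, the order holds at ωB97M-V/def2-TZVP in 126, turns in none and is too close to call in 15; the count takes in this pair too. Should a further pair of this class come up, the gap at ωB97M-V/def2-TZVP is estimated as the gap at B3LYP-D3(BJ)/def2-SVP, plus or minus 1.5 kcal/mol in eight cases of ten; a barrier by itself moves by 5.0 kcal/mol in the median, at least twice as far as a gap (0.7 kcal/mol); what is counted is what the change of level does to a pair's gap, not the error of either level. The gap of this pair moves by 0.2 kcal/mol, which lies within the 1.5 kcal/mol that covers eight cases of ten; the order of the two holds, with the (methoxycarbonyl)methyl member the lower at B3LYP-D3(BJ)/def2-SVP as at ωB97M-V/def2-TZVP.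

How often such an estimate holds was counted on some computed cases of the class; for further cases it may hold less often.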